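`[BH3-:1][NH3+:4].C[C:6](CC1OCCO1)=[O:5]>>[BH2:1][NH2:4].C[C@@H:6](CC1OCCO1)[OH:5]`

`[BH3-:1][NH3+:4].COC(=O)CC[C:6](C)=[O:5]>>[BH2:1][NH2:4].COC(=O)CC[C@H:6](C)[OH:5]`

Read from left to right, both reactions drawn here are of one class: each is a transfer of two hydrogens from an amine borane to a carbonyl group.

One group separates the two structures: the ketone of the 1,3-dioxolan-2-yl member carries a 1,3-dioxolan-2-yl group where the ketone of the (methoxycarbonyl)methyl member carries a (methoxycarbonyl)methyl group. Each ketone has a methyl group and a methylene group on its carbonyl carbon C6, and the changed group hangs on that methylene carbon. It sits on no reacting atom but on a neighbour of one: the methylene carbon lies between it and C6. The 1,3-dioxolan-2-yl group is a five-membered ring of three carbons and two oxygens, joined through the carbon between the two oxygens. The (methoxycarbonyl)methyl group is a methylene carbon bearing a methyl ester.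

The partner is the same amine borane in both reactions, with B1 bonded to N4, H1 on B1 and H4 on N4. Two bonds form, H4-O5 and H1-C6, and two break, H4-N4 and B1-H1. C6-O5 drops to a single bond. Each reaction gives a secondary alcohol with its hydroxyl group on C6, and a boron-nitrogen molecule with two hydrogens left on B1 and two on N4.

The geometries come from B3LYP-D3(BJ)/def2-SVP for both levels; which barrier is the lower is said only for gaps over 1.0 kcal/mol; electronic energy and the gas phase apply to every barrier here; for either member a barrier is the height above the separated molecules.

The 1,3-dioxolan-2-yl member comes to a barrier of 4.8 kcal/mol at M06-2X/def2-TZVP, the (methoxycarbonyl)methyl member to one of 2.2 kcal/mol; the gap is 2.6 kcal/mol, and the lower barrier is the (methoxycarbonyl)methyl member's.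

The barriers at ωB97M-V/def2-TZVP are 7.0 kcal/mol for the 1,3-dioxolan-2-yl member and 4.6 kcal/mol for the (methoxycarbonyl)methyl member: the (methoxycarbonyl)methyl member has the lower barrier, by 2.4 kcal/mol.

Going from M06-2X/def2-TZVP to ωB97M-V/def2-TZVP, the barrier of the 1,3-dioxolan-2-yl member moves by +2.2 kcal/mol, that of the (methoxycarbonyl)methyl member by +2.4 kcal/mol; the gap between the two, counted as the (methoxycarbonyl)methyl member's barrier less the 1,3-dioxolan-2-yl member's, changes from -2.6 kcal/mol to -2.4 kcal/mol, by 0.2 kcal/mol.

Among 85 counted pairs that 88 reactions of the class form, the same change of level moves a barrier by 1.9 kcal/mol in the median and a pair's gap by 0.2 kcal/mol, sizes without sign; eight of ten gaps move by 0.3 kcal/mol or less; among the 49 pairs with a called gap at M06-2X/def2-TZVP the order is the same at ωB97M-V/def2-TZVP for 48, the other way round for none and too close to call for 1; the count takes in this pair too.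

With a further pair of the class in view, what the gap is at M06-2X/def2-TZVP serves as the estimate at ωB97M-V/def2-TZVP, and eight of ten stay within 0.3 kcal/mol of that; the barriers themselves move at least twice as far: 1.9 kcal/mol in the median against 0.2 kcal/mol; none of these numbers says how accurate either level is.

This pair's gap moves by 0.2 kcal/mol, within the allowance of 0.3 kcal/mol; the order of the two holds, with the (methoxycarbonyl)methyl member the lower at M06-2X/def2-TZVP as at ωB97M-V/def2-TZVP.

How often such an estimate holds was counted on some computed cases of the class; for further cases it may hold less often.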